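`COC(=O)C[N+:2](=[CH2:7])[O-:6].CS(=O)(=O)[C:5](C)=[CH2:8]`

Two bonds have to be made in this reaction, C7-C8 and O6-C5: `COC(=O)C[N+:2](=[CH2:7])[O-:6].CS(=O)(=O)[C:5](C)=[CH2:8]>>COC(=O)C[N:2]1[CH2:7][CH2:8][C@@:5](C)(S(C)(=O)=O)[O:6]1`. On the left you have the nitrone `[CH2:7]=[N+:2]([O-:6])CC(=O)OC`. Its nitrogen, N2, bears the formal positive charge and has three neighbours: C7, joined through a double bond; O6, which bears the formal negative charge; and a methylene carbon that links N2 to the ester group. Beside it you have the alkene `[CH2:8]=[C:5](C)S(C)(=O)=O`. Its C8 is a methylene end, joined through a double bond to C5, and C5 carries a methyl group and the methylsulfonyl group.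

Now draw the two new bonds yourself. C7 bonds to C8 at one end of the nitrone and O6 bonds to C5 at the other, so a ring closes through N2, C7, C8, C5 and O6. Count those atoms and you have a five-membered ring, the one in the product `COC(=O)C[N:2]1[CH2:7][CH2:8][C@@:5](C)(S(C)(=O)=O)[O:6]1`. Two double bonds have to give way for this. C7-N2 drops to a single bond. C8-C5 drops to a single bond. The formal charges on N2 and O6 are gone in the product, and C5 is now a stereocentre bearing O6, C8, the methyl group and the methylsulfonyl group.

As drawn, from left to right, this step is a 1,3-dipolar cycloaddition of a nitrone to an alkene.

Now you can follow the reaction along its path, and you need two conventions for that. The setting, unless another is named: electronic energy, B3LYP-D3(BJ)/def2-SVP, the gas phase, with a barrier measured from the complex of the two partners. Also, by bond order is meant the Wiberg bond order in the IAO basis. The path has a single stage.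

Keep your eye on two pairs of atoms, C7 with C8 and O6 with C5: the point at 2% of the stretch of the path in which the bonds change has an electronic energy at B3LYP-D3(BJ)/def2-SVP in the gas phase of 2.9 kcal/mol above the complex of the two partners, with 2.68 Å for C7-C8 (bond order 0.07), 2.55 Å for O6-C5 (0.06).

Where does the transition state lie? The transition state comes at 45% of the stretch of the path in which the bonds change.

How high is that saddle point? In the calculation it carries a barrier of 10.1 kcal/mol in electronic energy above the complex of the two partners at B3LYP-D3(BJ)/def2-SVP in the gas phase. Right beside it stands a barrier of 13.7 kcal/mol in electronic energy above the complex of the two partners at ωB97M-V/def2-TZVP//B3LYP-D3(BJ)/def2-SVP in the gas phase.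

How far have the bond changes come at the transition state? Judged by how far the bond changes have come at the transition state, 37% on average (under 40% early, over 60% late), the transition state is early; the per cent of the stretch says where it lies on the way, which is another measure.

Now look at the same two pairs of atoms again: the point at 75% of the stretch of the path in which the bonds change has an electronic energy at B3LYP-D3(BJ)/def2-SVP in the gas phase of 3.0 kcal/mol below the complex of the two partners, with 1.65 Å for C7-C8 (bond order 0.88), 1.91 Å for O6-C5 (0.61).

The path goes on beyond the point at 75% of that stretch: the energy there is still 23.3 kcal/mol above the minimum at the product end of the path. The step has a reaction energy of -26.3 kcal/mol in electronic energy between the minima at the two ends of the path at B3LYP-D3(BJ)/def2-SVP in the gas phase.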